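On seeing `c1(C)c2CC(F)(CCc2n(c1C)-[c:11]1[cH:4][c:10](c(C)c[cH:7]1)[O:6][C:5](C)(C)[CH:9]=[CH2:1])F>>n1([C:11]2=[CH:7]C=C(C)[C:10](=[O:6])[C@H:4]2[CH2:1][CH:9]=[C:5](C)C)c(C)c(C)c2CC(F)(CCc12)F`, the forecaster thought of the loss of the benzene ring. What happens here is a Claisen rearrangement of an allyl aryl ether.

In the reactant, O6 links the ring carbon C10 to C5, and C5 carries two methyl groups and the vinyl unit made of C9 and C1. C4 is the ring carbon beside C10 and bears one hydrogen. Its other ring neighbour, C11, carries the nitrogen of a fused ring system. In the product, C10 is a carbonyl carbon, and C4 bears the new side chain. Between the two drawings, C1-C4 forms and C5-O6 breaks. O6-C10 rises to a double bond, C9-C5 turns into a double bond, and C1-C9 becomes a single bond.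

The forecaster reasoned that the loss of the benzene ring should push the barrier up. It reasoned that the two methyl groups on C5 should weaken the bond to oxygen and help that carbon carry positive charge. The forecaster concluded that these effects should bring the barrier down from that of the parent ether. It judged the net effect of the five-membered ring on C11 to be small. The forecaster pictured a dissociative transition state with bond breaking ahead of bond making, since the tertiary carbon should stabilise the allyl fragment. It expected C5-O6 to stretch beyond its length in the parent system. It expected C1-C4 to remain long, since partial ionic and allyl-phenoxyl character should hold the two fragments together.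

The neural network potential OrbMol v2 supplied both energies and geometries. Throughout, the scale is gas-phase electronic energy, from the minimum on the reactant side, except where stated. The energies come next. The step carries a reaction energy that comes to 7.9 kcal/mol from one end of the path to the other. For the climb, the calculation yields a barrier of 34.3 kcal/mol, and the blind guess of 29.0 kcal/mol for the barrier proved 5.3 kcal/mol too low. The path started from one starting conformer.

The electronic structure of the saddle point is the next question. Here, the Wiberg bond orders were taken from GFN2-xTB. On the two bonds that are made and broken, the computed structure has a C1-C4 bond order of 0.33 at the saddle point and a C5-O6 bond order of 0.26. The allyl part shows a C9-C5 bond order of 1.41 and a C1-C9 bond order of 1.49. The ring part shows a C10-C4 bond order of 1.20, a C4-C11 bond order of 1.24 and a C11-C7 bond order of 1.52. The oxygen and its ring carbon have an O6-C10 bond order of 1.45.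

Then the distances. The new carbon-carbon bond appears in the product as C1-C4 at 1.57 Å at the path's end. The optimised geometry of the saddle point has C1-C4 of length 2.19 Å in the transition state, and the forecast of 2.45 Å for C1-C4 lay 0.26 Å too long. On the oxygen side, the reactant has C5-O6 measuring 1.45 Å at the start of the path. The matching distance in the saddle point is C5-O6 at 2.15 Å in the transition structure, and the guess of 2.35 Å for C5-O6 proved 0.20 Å too long. The potential mimics ωB97M-V with def2-TZVPD. One shift fitted to DFT on similar steps lowered the energy of the saddle point by three tenths of a kcal/mol.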